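`CC(=O)[N-:2]/[N+:4](C)=[N:8]/C.C/[CH:1]=[CH:7]/OC(F)(F)F>>CC(=O)[N:2]1[N:4](C)[N:8](C)[C@@H:7](OC(F)(F)F)[C@@H:1]1C`

`C/[N:8]=[N+:4](\C)[N-:2]C(=O)C(F)(F)F.C/[CH:1]=[CH:7]/OC(F)(F)F>>C[N:8]1[N:4](C)[N:2](C(=O)C(F)(F)F)[C@@H:1](C)[C@@H:7]1OC(F)(F)F`

Each of the two reactions drawn here, read from left to right, is a 1,3-dipolar cycloaddition of an azimine to an alkene.

In the acetyl member and the trifluoroacetyl member, the alkene partner is the same: C1 carries a methyl group and C7 a trifluoromethoxy group. The core of the azimine is also shared, a chain of three nitrogen atoms, N2, N4 and N8, with a formal negative charge on N2 and a formal positive charge on N4. N8 is drawn doubly bonded to N4, and each of these two atoms carries a methyl group. In both reactions, N8-C7 forms and N2-C1 forms. N8-N4 drops to a single bond, and C7-C1 drops to a single bond. No bond breaks as drawn. The one group that is changed sits on N2, an atom that gains a bond: it is an acetyl group in the acetyl member and a trifluoroacetyl group in the trifluoroacetyl member. Its carbonyl carbon is bonded directly to N2. The change itself lies at the next carbon along, two bonds from N2, which belongs to a methyl group in the acetyl member and to a trifluoromethyl group in the trifluoroacetyl member. Each product is a saturated ring of five atoms, three nitrogens and two carbons, with no formal charges. In each, N2 keeps its acyl group, N4 and N8 their methyl groups, C1 its methyl group and C7 its trifluoromethoxy group.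

Two barriers that lie 1.0 kcal/mol or less apart count as too close to call; all barriers here are electronic energies in the gas phase; the energies at both levels rest on the geometries optimised at B3LYP-D3(BJ)/def2-SVP; for either member a barrier is the height above the separated molecules. At B3LYP-D3(BJ)/def2-SVP, the acetyl member has a barrier of 4.7 kcal/mol and the trifluoroacetyl member one of 5.0 kcal/mol: 0.3 kcal/mol apart, and so too close to call. At ωB97M-V/def2-TZVP one finds a barrier of 12.1 kcal/mol for the acetyl member and of 14.6 kcal/mol for the trifluoroacetyl member; the gap is 2.5 kcal/mol, and the lower barrier is the acetyl member's. Between B3LYP-D3(BJ)/def2-SVP and ωB97M-V/def2-TZVP the two barriers move by +7.4 kcal/mol (the acetyl member) and +9.6 kcal/mol (the trifluoroacetyl member); the gap, the trifluoroacetyl member's barrier less the acetyl member's, goes from +0.3 kcal/mol to +2.5 kcal/mol: a move of 2.2 kcal/mol. For the 133 pairs counted in this class, which 124 reactions make up, the median size of a barrier's move is 7.7 kcal/mol, that of a gap's move 0.7 kcal/mol; 1.4 kcal/mol or less is the move of eight gaps in ten; of the 78 pairs with a called gap at B3LYP-D3(BJ)/def2-SVP the order is the same at ωB97M-V/def2-TZVP for 57, the other way round for none and too close to call for 21; this pair is among those counted. As for a further pair of this class, the estimate of the gap at ωB97M-V/def2-TZVP is the gap at B3LYP-D3(BJ)/def2-SVP, to within 1.4 kcal/mol in eight cases of ten; a single barrier is another matter: its median move, 7.7 kcal/mol, is at least twice the gap's, 0.7 kcal/mol; the 1.4 kcal/mol comes from the spread of the gaps' moves and says nothing of the error of either level. For this pair the gap's move is 2.2 kcal/mol: beyond the 1.4 kcal/mol that covers eight cases of ten; the order of the two is too close to call at B3LYP-D3(BJ)/def2-SVP and called at ωB97M-V/def2-TZVP, with the acetyl member the lower.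

How often such an estimate holds was counted on some computed cases of the class; for further cases it may hold less often.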